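Which groups sit on the atoms that react? The first molecule, `C[c:2]1[n:4][n:7][cH:8][n:3][n:1]1`, is a six-membered ring of two carbons and four nitrogens. C2 carries a methyl group and C8 carries a hydrogen. The second molecule, `[CH2:11]=[CH:9]C1CCC1`, is an alkene with a cyclobutyl group on C9, while C11 is a bare methylene end.

The ring can be walked atom by atom. C2 is bonded to N1 and N4, C8 is bonded to N3 and N7, N1 is bonded to N3, and N4 is bonded to N7. C2 and C8 therefore face each other across the ring. The reaction as drawn is `C[c:2]1[n:4][n:7][cH:8][n:3][n:1]1.C1CC([CH:9]=[CH2:11])C1>>C[C@@:2]12[N:4]=[N:7][C@@H:8]([N:3]=[N:1]1)[C@H:9](C1CCC1)[CH2:11]2`.

As drawn, from left to right, this step is a Diels-Alder reaction of an azine with an alkene.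

What must change? C2-C11 forms and C8-C9 forms. The methyl-bearing ring carbon thus meets the bare end of the alkene, and the ring carbon with the hydrogen meets the alkene carbon with the cyclobutyl group. N1-N3 and N4-N7 rise to double bonds. C2-N1, C2-N4, N3-C8 and N7-C8 drop to single bonds, and so does C11-C9. In the drawn product, C2 and C8 are joined by three bridges of two atoms each: N1 and N3, N4 and N7, C11 and C9. For everything that is said about these bonds below, the bond orders are of Wiberg's kind, in the IAO basis and the charges are IAO charges.

What should such a step look like from the structures alone? The forecaster reasoned that both new carbon-carbon bonds would arise in one pericyclic event. It expected a single transition state and one stage, with no zwitterion or diradical along the way. The forecaster judged that an alkene with alkyl substitution alone would give no reason for a stepwise route.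

Which bond should move first? The forecaster judged that C8 would be the more electrophilic ring carbon, and it judged that C11 would be the more nucleophilic alkene carbon. It concluded that the drawn pairing would set these preferences against each other, and that the alkene's side should dominate. The terminal C11 would then approach first, so C2-C11 should run ahead of C8-C9. The cyclobutyl group on C9 would have to swing out of the way.

How high and where should the top of the path be? The forecaster reasoned that weak donors on both molecules would leave an orbital gap that was not small, and that this gap would set the barrier. It expected long forming bonds and little distortion of the ring at the transition state, which should place that transition state early on the path.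

Now for the calculation, and first for how its energies are counted: barriers are counted from the complex of the two partners; unless something else is named they are given in electronic energy, in the gas phase, at B3LYP-D3(BJ)/def2-SVP.

How many stages does the path have? The blind forecast that the path would run in one stage holds: the path runs in one stage.

Where does the transition state lie? The transition state lies at 53% of the stretch of the path in which the bonds change. The two carbon-carbon contacts are what to look at there: 53% into the stretch of the path in which the bonds change, the electronic energy at B3LYP-D3(BJ)/def2-SVP in the gas phase stands at 14.4 kcal/mol above the complex of the two partners; C2-C11 is 2.12 Å long (bond order 0.39), C8-C9 is 2.17 Å long (0.35). The blind forecast that the transition state would be early holds: judged by how far the bond changes have come, the transition state is early.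

How high is this climb? The calculation finds for it a barrier in electronic energy above the complex of the two partners at B3LYP-D3(BJ)/def2-SVP in the gas phase that comes to 14.4 kcal/mol. Beside it stands a barrier in electronic energy above the complex of the two partners at ωB97M-V/def2-TZVP//B3LYP-D3(BJ)/def2-SVP in the gas phase that comes to 16.5 kcal/mol. On the height of the climb, the blind forecast of 22.0 kcal/mol for the barrier in electronic energy above the complex of the two partners at B3LYP-D3(BJ)/def2-SVP in the gas phase lies 7.6 kcal/mol over the calculated value.

How do the two new bonds stand relative to each other? At the transition state, C2-C11 and C8-C9 are about equally far along. Along the path, C2-C11 is half changed at 60% of the stretch of the path in which the bonds change, and C8-C9 is half changed at 62% of that stretch. Turning to the sequence, the blind forecast that C2-C11 would change before C8-C9 along the path stays open: the calculation does not settle it.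

Then the same two contacts deserve a second look, at the far side of the stretch: 99% into the stretch of the path in which the bonds change, the electronic energy at B3LYP-D3(BJ)/def2-SVP in the gas phase stands at 11.5 kcal/mol below the complex of the two partners; C2-C11 is 1.64 Å long (bond order 0.89), C8-C9 is 1.68 Å long (0.87).

The point at 99% of that stretch is not the path's end: its energy stands 5.8 kcal/mol above the minimum at the product end of the path. The calculation closes with a reaction energy of -17.3 kcal/mol in electronic energy between the minima at the two ends of the path at B3LYP-D3(BJ)/def2-SVP in the gas phase.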